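Question: for the ring opening `CC1=[N:5][CH2:3][CH2:1]NC1>>CC(CN[CH3:1])=[N+:5]=[CH-:3]`, how high is the barrier, how long are the breaking bonds at the transition state, and where along the path does that transition state lie?

The forecaster could see the two drawn structures, the list of bonds that change, and the method to be applied; it could see no energy and no geometry. The reactant `CC1=[N:5][CH2:3][CH2:1]NC1` is a six-membered ring with two nitrogen atoms. C3 is bonded to N5, to C1 and to H3, and C1 is bonded to the amine nitrogen. In the step, C1-C3 breaks and the ring opens, C3-H3 breaks, and C1-H3 forms, so that C1 ends as a methyl group on the amine nitrogen. In the product `[CH-:3]=[N+:5]=C(C)CN[CH3:1]`, C3 keeps N5 as its only heavy neighbour and is drawn with a negative formal charge, next to a positive one on N5. The three reacting atoms C1, C3 and H3 make a three-membered ring at the transition state.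

The forecaster reasoned that a strong carbon-carbon bond would be given up for a carbon-hydrogen bond with nothing else to pay for it, a mistaken tally, since C3-H3 is also given up and C3-N5 rises to a double bond. It reasoned that the neighbouring groups would offer weak compensation for a carbanion-like C3. The forecaster judged that the amine next to C1 could not supply what a hydrogen-receiving carbon would need. It thought that a shift of hydrogen across a breaking bond would be awkward inside the ring. From this the forecaster expected a costly climb and a transition state that should look like the product, with the ring bond expected to be past breaking and the old bond to hydrogen expected to be considerably stretched.

Now the geometry. At the saddle point the calculation gives C1-H3 at 1.48 Å and C3-H3 at 1.20 Å and C1-C3 at 2.36 Å at the transition state, against C1-C3 at 1.53 Å at the reactant end of the path and C3-H3 at 1.10 Å. The motion across the saddle point has a single imaginary frequency of 1035i cm-1, and C1-H3 makes up 80% of the stretching of the three forming and breaking bonds in the imaginary mode.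

How far have the bonds changed? Here bond orders are Wiberg bond orders in the IAO basis and charges are IAO charges, at B3LYP-D3(BJ)/def2-SVP. The calculation finds that C1-C3 has made 61% of its change in bond order at the transition state, while C3-H3 has made 33% of its change in bond order and C1-H3 has made 32% of its change in bond order. For the whole set, on average the three forming and breaking bonds stand at 42% of their change in bond order.

For the energies, the level is ωB97M-V/def2-TZVP//B3LYP-D3(BJ)/def2-SVP in the gas phase and the energies are given in electronic energy, unless something else is named; a barrier is counted from the minimum at the reactant end of the path. The calculation gives a barrier of 86.5 kcal/mol in electronic energy above the minimum at the reactant end of the path at ωB97M-V/def2-TZVP//B3LYP-D3(BJ)/def2-SVP in the gas phase. The product end lies at a reaction energy of 52.0 kcal/mol in electronic energy between the minima at the two ends of the path at ωB97M-V/def2-TZVP//B3LYP-D3(BJ)/def2-SVP in the gas phase.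

The verdicts, item by item. On the barrier: the blind forecast of 78.0 kcal/mol for the barrier in electronic energy above the minimum at the reactant end of the path at ωB97M-V/def2-TZVP//B3LYP-D3(BJ)/def2-SVP in the gas phase came out 8.5 kcal/mol too low. On the bond from C3 to hydrogen: the blind forecast of 1.40 Å for C3-H3 at the transition state came out 0.20 Å too long. On the ring bond: the forecast of 2.15 Å for C1-C3 came out 0.21 Å too short. On the position of the transition state: the blind forecast that the transition state would be late does not hold: this is a central transition state.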